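`C[C:6](=[O:1])/[CH:3]=[CH:7]\[O:8][C:2](=O)C(F)(F)F`

The exam question asks how high the barrier of the step below is, and which number the word "barrier" stands for here.

C6 carries a methyl group, is double-bonded to O1 and is joined to C3. C3 is double-bonded to C7, and C7 carries O8. O8 is bonded to C2, a carbonyl carbon that bears a trifluoromethyl group. Three carbons, C6, C3 and C7, link O1 to O8. The step as drawn is `C[C:6](=[O:1])/[CH:3]=[CH:7]\[O:8][C:2](=O)C(F)(F)F>>C/[C:6]([O:1][C:2](=O)C(F)(F)F)=[CH:3]/[CH:7]=[O:8]`.

The step drawn here, read from left to right, is a 1,5-shift of an acyl group between the two oxygens of an enol ester of a 1,3-dicarbonyl compound.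

O1-C2 forms and O8-C2 breaks. In the chain between the two oxygens, O1-C6 drops to a single bond and C3-C7 drops to a single bond, while C6-C3 rises to a double bond and C7-O8 rises to a double bond.

How high does the saddle point lie above the reactant? How does that height move from one kind of energy to the next? From which minimum does the count start? Where does the step end?

For all that follows, the level is ωB97M-V/def2-TZVP//B3LYP-D3(BJ)/def2-SVP in the gas phase and the energies are given in electronic energy, unless something else is named; a barrier is counted from the reactant at its lowest located minimum. The calculation gives a 12.0 kcal/mol barrier in electronic energy above the reactant at its lowest located minimum at ωB97M-V/def2-TZVP//B3LYP-D3(BJ)/def2-SVP in the gas phase.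

Zero-point energy is the first term to enter, and with it comes an 11.3 kcal/mol barrier in electronic energy with zero-point energy above the reactant at its lowest located minimum at ωB97M-V/def2-TZVP//B3LYP-D3(BJ)/def2-SVP in the gas phase. Enthalpy is the next kind of energy, with a 10.8 kcal/mol barrier in enthalpy above the reactant at its lowest located minimum at ωB97M-V/def2-TZVP//B3LYP-D3(BJ)/def2-SVP in the gas phase. The free energy brings a 13.1 kcal/mol barrier in free energy (harmonic, 1 atm) above the reactant at its lowest located minimum at ωB97M-V/def2-TZVP//B3LYP-D3(BJ)/def2-SVP in the gas phase. A different treatment of the low modes gives a 12.4 kcal/mol barrier in free energy (low modes after Grimme, 1 atm) above the reactant at its lowest located minimum at ωB97M-V/def2-TZVP//B3LYP-D3(BJ)/def2-SVP in the gas phase.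

The standard state of a dissolved species is the fixed reference concentration at which its free energy is quoted, whereas a gas is referred to a fixed pressure. At that concentration the two treatments give a 13.1 kcal/mol barrier in free energy (harmonic, 1 M) above the reactant at its lowest located minimum at ωB97M-V/def2-TZVP//B3LYP-D3(BJ)/def2-SVP in the gas phase and a 12.4 kcal/mol barrier in free energy (low modes after Grimme, 1 M) above the reactant at its lowest located minimum at ωB97M-V/def2-TZVP//B3LYP-D3(BJ)/def2-SVP in the gas phase.

Every barrier so far is counted from the reactant at its lowest located minimum. The path itself has a starting minimum of its own, and from it the computed value is a 9.9 kcal/mol barrier in electronic energy above the minimum at the reactant end of the path at ωB97M-V/def2-TZVP//B3LYP-D3(BJ)/def2-SVP in the gas phase.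

Where does the step lead? The step has a reaction energy of 0.4 kcal/mol in electronic energy between the minima at the two ends of the path at ωB97M-V/def2-TZVP//B3LYP-D3(BJ)/def2-SVP in the gas phase. The step shows a reaction energy of -0.3 kcal/mol in electronic energy between the minima at the two ends of the path at B3LYP-D3(BJ)/def2-SVP in the gas phase.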